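Three bonds are at stake in `C[Se@@:6](=[O:4])[C:8](C)(Cc1ccco1)[CH3:9]>>C[Se:6][OH:4].C[C:8](Cc1ccco1)=[CH2:9]`: H9-O4 forms, H9-C9 breaks and C8-Se6 breaks. The step drawn here, read from left to right, is a selenoxide syn elimination. The reactant `C[Se@@:6](=[O:4])[C:8](C)([CH3:9])Cc1ccco1` is a single molecule. Its selenium atom, Se6, is drawn as a stereocentre and carries a methyl group, a doubly bonded oxygen atom, O4, and the quaternary carbon C8. Besides Se6, C8 bears a methyl group, the methyl carbon C9 and a methylene group. That methylene group joins C8 to a five-membered furan ring, at the ring carbon next to the ring oxygen. H9 is one of the three hydrogens on C9, and O4 is the atom that receives it. Two molecules result from the step. In `C[Se:6][OH:4]`, Se6 bears the methyl group and a single bond to O4, and O4 bears the former H9. In `[CH2:9]=[C:8](C)Cc1ccco1`, C9-C8 rises to a double bond, with C9 now a terminal methylene end. On geometries from B3LYP-D3(BJ)/def2-SVP throughout: electronic energies in the gas phase, with barriers from the reactant at its lowest located minimum. The barrier of this step: 18.7 kcal/mol at B3LYP-D3(BJ)/def2-SVP; 21.1 kcal/mol at B3LYP-D3(BJ)/def2-TZVP; the move, +2.4 kcal/mol. In its class the 151 steps computed alike have a median move of +2.6 kcal/mol; eight of ten of those steps lie between +1.6 kcal/mol and +3.2 kcal/mol: this step lies inside that span. The class's median added to the barrier at B3LYP-D3(BJ)/def2-SVP estimates the barrier at B3LYP-D3(BJ)/def2-TZVP for a next step computed alike, 1.0 kcal/mol being the allowance: among the steps counted the allowance covered eight of ten or more. This step's own barriers, 18.7 kcal/mol at B3LYP-D3(BJ)/def2-SVP and 21.1 kcal/mol at B3LYP-D3(BJ)/def2-TZVP, differ by 2.4 kcal/mol; adding the median gives 21.3 kcal/mol and leaves 0.2 kcal/mol: within the allowance. This step is not among the 151 steps counted.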